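The reactant `O=C1C[N:7]2C[CH2:3][C@@H]12` is a bicyclic amino ketone. N7 is a ring nitrogen with three carbon neighbours and no hydrogen. C3 is a ring methylene carbon. On one side C3 is joined to the methylene carbon that is bonded to N7, on the other side to the stereocentre at the ring fusion, which is itself bonded to N7 and to the carbonyl carbon. H3 is one of the hydrogens on C3.

In the product `O=C1C[NH+:7]2C[CH-:3][C@@H]12` the same hydrogen sits on the nitrogen. N7 now bears this hydrogen beside its carbon neighbours and carries a positive formal charge, and C3 keeps one hydrogen and carries a negative formal charge. Two bonds change. C3-H3 breaks. N7-H3 forms. N7 and C3 are not bonded to each other; a ring carbon stands between them, so the reacting atoms close a ring of four atoms at the transition state.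

Three questions are open. Where do the hydrogen and its two partners stand, and what does the energy amount to, at points along the path? Do the two bonds change one after the other or jointly? How high is the barrier?

Two conventions come before any number. For all that concerns bonding, the bond orders are of Wiberg's kind, in the IAO basis. For the energies, energies are given in electronic energy at B3LYP-D3(BJ)/def2-SVP in the gas phase, unless something else is named, and a barrier is counted from the minimum at the reactant end of the path.

Start near the reactant end and look at H3 between its old partner C3 and its new partner N7. The calculation gives that at 10% of the stretch of the path in which the bonds change the electronic energy at B3LYP-D3(BJ)/def2-SVP in the gas phase is 69.2 kcal/mol above the minimum at the reactant end of the path, with N7-H3 at 1.70 Å (bond order 0.06), C3-H3 at 1.17 Å (0.85).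

Next, look at the same three atoms beyond the top of the path, where the question is how the hydrogen is shared out between carbon and nitrogen. In the calculation, at 73% of that stretch the energy is 106.2 kcal/mol, with N7-H3 at 1.12 Å (bond order 0.64), C3-H3 at 1.72 Å (0.21).

Where between these points is the transition state? According to the calculation, the transition state lies at 61% of the stretch of the path in which the bonds change.

How high does that place it? The calculation gives a barrier of 107.4 kcal/mol in electronic energy above the minimum at the reactant end of the path at B3LYP-D3(BJ)/def2-SVP in the gas phase. With the energy taken again on the same geometries, the calculation gives a barrier of 107.1 kcal/mol in electronic energy above the minimum at the reactant end of the path at ωB97M-V/def2-TZVP//B3LYP-D3(BJ)/def2-SVP in the gas phase.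

That leaves the question of sequence for the hydrogen's two bonds. The calculation finds that along the path C3-H3 and N7-H3 change together.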